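What can be read off the drawings alone? The first partner, `F[C:6](=[CH2:3])[CH:7]=[O:4]`, is a chain of four reacting atoms: the methylene carbon C3, then C6, which bears a fluorine, then the aldehyde carbon C7 and its oxygen O4. The second partner, `C1C[CH:5]=[CH:8]O1`, is a five-membered ring with one oxygen in it; C8 is bonded to that ring oxygen, and C5 is bonded to C8 on one side and to a ring methylene group on the other. The product is `F[C:6]1=[CH:7][O:4][C@@H:5]2CCO[C@@H:8]2[CH2:3]1`. In it C3-C8 forms and O4-C5 forms. The bond C3-C6 drops to a single bond, C7-O4 drops to a single bond, C8-C5 drops to a single bond, and C6-C7 rises to a double bond. At the saddle point the reacting atoms make a ring of six, in the endo arrangement.

What would somebody say who had only these drawings? The forecaster mistook C8 for the nucleophilic end of the ring alkene, which in this enol ether is C5, and reasoned that C3 would be the electrophilic end of the fluorinated chain. From that mistake about C8, it reasoned that the pairing of C3 with C8 should be the best matched, so that the carbon-carbon bond should change before the carbon-oxygen bond. The forecaster thought that the charge separation would not be enough to create an intermediate, so that the path should run in one stage. The forecaster judged one partner a good giver of electrons and the other a good taker, and from this it expected a low climb. With the carbon-oxygen bond expected to be still long at the top, the transition state should be early.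

Before any of this can be tested, two conventions have to be known. On the energies: energies are given in electronic energy at B3LYP-D3(BJ)/def2-SVP in the gas phase, unless something else is named, and a barrier is counted from the complex of the two partners. On the bonds: by bond order is meant the Wiberg bond order in the IAO basis.

Where do the atoms stand at the reactant end of the stretch? In the calculation, 2% into the stretch of the path in which the bonds change, the electronic energy at B3LYP-D3(BJ)/def2-SVP in the gas phase stands at 13.9 kcal/mol above the complex of the two partners; C3-C8 is 2.55 Å long (bond order 0.06), O4-C5 is 2.53 Å long (0.05).

How high is the top? The path's own level yields a 28.2 kcal/mol barrier in electronic energy above the complex of the two partners at B3LYP-D3(BJ)/def2-SVP in the gas phase. A second level on the same geometries returns a 33.9 kcal/mol barrier in electronic energy above the complex of the two partners at ωB97M-V/def2-TZVP//B3LYP-D3(BJ)/def2-SVP in the gas phase. As to the height, the blind forecast of 15.0 kcal/mol for the barrier in electronic energy above the complex of the two partners at B3LYP-D3(BJ)/def2-SVP in the gas phase was 13.2 kcal/mol too low.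

Where on the stretch does that top lie? Computed, the transition state comes at 45% of the stretch of the path in which the bonds change. The blind forecast that the transition state would be early holds: judged by how far the bond changes have come, the transition state is early.

What do the two new bonds look like on the product side of the top? There, 74% into the stretch of the path in which the bonds change, the electronic energy at B3LYP-D3(BJ)/def2-SVP in the gas phase stands at 12.5 kcal/mol above the complex of the two partners; C3-C8 is 1.69 Å long (bond order 0.86), O4-C5 is 1.91 Å long (0.65).

Does either new bond have a place of its own on the stretch? For the carbon-carbon bond, C3-C8 reaches half of its change at 47% of the stretch of the path in which the bonds change; for the carbon-oxygen bond, O4-C5 reaches half of its change at 58% of that stretch. On the sequence: the blind forecast that C3-C8 would change before O4-C5 along the path has the numbers leaning its way: they put C3-C8 ahead, though not by enough on every measure for a firm call.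

Is there any stop on the way? Regarding the shape of the path, the forecast that the path would run in one stage holds: the path runs in one stage.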